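What exactly joins to what when these two ketenes combine?

Start with what sits on the reacting atoms in `C[C:9](Cl)=[C:2]=O.CC(C)[CH:6]=[C:7]=O>>CC(C)[C@@H:6]1[C:2](=O)[C@@:9](C)(Cl)[C:7]1=O`: C9 bears a methyl group and a chlorine, and C6 bears a hydrogen and an isopropyl group.

As drawn, from left to right, this step is a [2+2] cycloaddition of two ketenes to a cyclobutane-1,3-dione.

The left side holds two separate molecules. In `C[C:9](Cl)=[C:2]=O`, C9 is double-bonded to C2, and C2 is double-bonded to its oxygen. In `CC(C)[CH:6]=[C:7]=O`, C6 is double-bonded to C7, and C7 is double-bonded to its oxygen. The right side holds one molecule, `CC(C)[C@H:6]1[C:7](=O)[C@:9](C)(Cl)[C:2]1=O`, and its ring has four carbons. Two bonds form between the reactants: C9-C7 is a new bond from the chlorine-bearing carbon to a carbonyl carbon, and C2-C6 is a new bond from the other carbonyl carbon to the isopropyl-bearing carbon. C9-C2 drops to a single bond, and C6-C7 drops to a single bond. The drawing of the product also fixes the configuration at C6 and C9.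

Only the level of the energy changes: the geometries are those of B3LYP-D3(BJ)/def2-SVP; each reaction energy is taken between the separate, relaxed molecules of the two sides; electronic energies in the gas phase are used throughout.

This step's reaction energy reads -36.1 kcal/mol at B3LYP-D3(BJ)/def2-SVP and -28.1 kcal/mol at B3LYP-D3(BJ)/def2-TZVP: a shift of +8.0 kcal/mol.

Among the 52 steps counted for this class, shifts run from +6.0 kcal/mol to +8.0 kcal/mol in eight cases of ten, with a median of +6.9 kcal/mol; this step is among those counted and lies at the upper end of that span.

For a further step of this class, the reaction energy at B3LYP-D3(BJ)/def2-TZVP is estimated as the one at B3LYP-D3(BJ)/def2-SVP plus 6.9 kcal/mol, give or take 1.1 kcal/mol (how far the span above reaches from its median); the margin is on the shift between the two levels alone, not on how accurate either level is.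

This step by the rule: -36.1 kcal/mol plus 6.9 kcal/mol comes to -29.2 kcal/mol, where B3LYP-D3(BJ)/def2-TZVP gives -28.1 kcal/mol, 1.1 kcal/mol away, inside the margin. With the geometries unchanged, a better level, ωB97M-V/def2-TZVP, gives this step a reaction energy of -34.9 kcal/mol.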